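Which bonds change in `CN(C)[C:8]([O:7][CH2:3][C:6](c1ccccc1)=[CH2:5])=[S:9]>>CN(C)[C:8](=[O:7])[S:9][CH2:5][C:6](c1ccccc1)=[CH2:3]`, and what barrier does the calculation give for this step? The bond to be made is S9-C5, and the bond to be broken is O7-C3. The step drawn here, read from left to right, is a concerted [3,3] rearrangement of an O-allylic thiono compound to the S-allylic thiolo compound. In the reactant, C8 is a carbon with three neighbours: the nitrogen of a dimethylamino group, S9 through a double bond, and O7 through a single bond. S9 bears nothing beyond C8. O7 has two single bonds and links C8 to C3, a methylene carbon with two hydrogens. C3 is bonded to C6, a carbon with no hydrogen, which carries a phenyl ring and a double bond to C5. C5 is a terminal methylene carbon, also with two hydrogens. S9 and C5 stand at the two ends of this chain of six atoms, and the new bond joins them. At the saddle point the six reacting atoms form a ring, and its shape is a chair. In the product, S9 has two single bonds, to C8 and to C5. C8-O7 rises to a double bond, which makes O7 a carbonyl oxygen bonded to C8 alone, and S9-C8 drops to a single bond. C3-C6 rises to a double bond, which makes C3 the terminal methylene carbon, and C6-C5 drops to a single bond. Gas phase, electronic energies, barriers from the reactant at its lowest located minimum; the geometries come from B3LYP-D3(BJ)/def2-SVP. Between M06-2X/def2-TZVP and ωB97M-V/def2-TZVP this step's barrier moves by -0.8 kcal/mol: from 33.7 kcal/mol to 32.9 kcal/mol. That move has a median of -1.1 kcal/mol in its class (201 steps computed alike) and runs from -1.5 kcal/mol to -0.6 kcal/mol in eight of ten: this step lies inside that span. Take the barrier at M06-2X/def2-TZVP of a next step computed alike and add the median of its class; the barrier at ωB97M-V/def2-TZVP should lie within 0.5 kcal/mol of that: eight of ten or more of the counted steps lay inside. Taken as it is, this step's barrier at M06-2X/def2-TZVP misses the one at ωB97M-V/def2-TZVP by 0.8 kcal/mol; with the median added it reads 32.6 kcal/mol and misses by 0.3 kcal/mol: within the allowance. The 201 steps counted include this step.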